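What has to happen to the bonds in `C[C:6]#[N+:3][C-:8](c1ccc(Br)cc1)[CH:2]=[CH2:1]>>C[C:6]1=[N:3][C:8](c2ccc(Br)cc2)=[CH:2][CH2:1]1`?

Begin with C6-C1: this is the one bond that forms, and it joins the nitrile carbon bearing the methyl group to the methylene end of the vinyl group. No bond is drawn as breaking. The remaining changes are shifts within the chain. C6-N3 is drawn triple on the left and double on the right, C2-C1 drops to a single bond, and C8-C2 rises to a double bond. On the left, N3 carries a formal positive charge and C8 a formal negative one, and the bromophenyl ring stands on C8. The product carries no formal charges and is drawn with a five-membered ring.

As drawn, from left to right, this step is a 1,5-electrocyclisation of a C-vinyl nitrile ylide.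

Two terms need fixing for what comes next: by bond order is meant the Wiberg bond order in the IAO basis, by charge the IAO charge, at B3LYP-D3(BJ)/def2-SVP.

How close are the two ends of the new bond at the transition state? The optimised structure has a C6-C1 distance of 2.42 Å at the transition state, set beside a C6-C1 distance of 1.51 Å at the product end of the path. How far has that bond come? The calculation shows a C6-C1 bond order of 0.30 at the transition state, and C6-C1 has covered 24% of the way to its product bond order. This is an early transition state.

What do the other bonds of the chain look like at that point? Here we find a C2-C1 bond order of 1.60 at the transition state, a C8-C2 bond order of 1.29 and a C6-N3 bond order of 1.95. C8-N3, drawn single on both sides, comes out with a C8-N3 bond order of 1.31.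

What charge do the two ends of the new bond carry? One end has a charge of 0.00 e on C6 at the reactant end of the path and a charge of 0.07 e on C6 at the transition state. The other has a charge of -0.31 e on C1 at the reactant end of the path and a charge of -0.32 e on C1 at the transition state.

Now the energy, and for that we need a convention: energies are given in enthalpy at ωB97M-V/def2-TZVP//B3LYP-D3(BJ)/def2-SVP in the gas phase, unless something else is named, and a barrier is counted from the minimum at the reactant end of the path. How high is the climb to the transition state? The calculation gives a barrier of 7.7 kcal/mol in enthalpy above the minimum at the reactant end of the path at ωB97M-V/def2-TZVP//B3LYP-D3(BJ)/def2-SVP in the gas phase.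

Where does the step end? Past the saddle point comes a reaction energy of -51.4 kcal/mol in enthalpy between the minima at the two ends of the path at ωB97M-V/def2-TZVP//B3LYP-D3(BJ)/def2-SVP in the gas phase.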